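`CC(=O)[C:6]1=[CH:7][CH2:8][O:1][S@:3](=O)[CH2:2]1`

The ring in which the bonds change holds six atoms in the drawn reactant: C6, C7, C8, O1, S3 and C2, closed by the bond from C2 to C6. The step as drawn is `CC(=O)[C:6]1=[CH:7][CH2:8][O:1][S@:3](=O)[CH2:2]1>>CC(=O)[C:6]([CH:7]=[CH2:8])=[CH2:2].O=[S:3]=[O:1]`. The step drawn here, read from left to right, is a retro-hetero-Diels-Alder loss of sulfur dioxide from a sultine to a diene.

What does the reactant carry at these atoms? C6 bears an acetyl group and no hydrogen, and it is doubly bonded to C7, which bears one hydrogen. C2 and C8 are methylene carbons: C2 stands between C6 and S3, and C8 stands between C7 and O1. O1 is the ring oxygen, singly bonded to C8 and to S3. S3 carries a further oxygen outside the ring, doubly bonded, and it is a stereocentre as drawn.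

Which bonds break? Two do: C2-S3 and C8-O1. Both are single bonds of the ring, and each joins a methylene carbon to a ring atom that is no carbon, C2 to sulfur and C8 to oxygen. No bond forms between atoms that are unbonded in the reactant. One molecule gives two.

What becomes of the bonds that remain? C2-C6, drawn single in the reactant, rises to a double bond. C7-C8 rises to a double bond as well. C6-C7 drops to a single bond. O1-S3 rises to a double bond.

What does each product keep? The four carbons C2, C6, C7 and C8 stay joined as a chain and make the diene, with C2 and C8 as its methylene ends. The acetyl group stays on C6, an inner carbon of that chain, and C7 keeps its one hydrogen. S3 leaves with O1 and the further oxygen as sulfur dioxide, and the stereocentre at S3 is gone.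

What joins the two ends of the path? One saddle point does. There the reacting atoms form a ring of six atoms, and the shape is endo. How far have C2-S3 and C8-O1 come at that point, and where does this step stand among its like?

A bond's progress is the share made of its change in Wiberg bond order from end to end of the path; the energies, electronic, in the gas phase, at B3LYP-D3(BJ)/def2-SVP, count from the minimum at the reactant end of the path. The barrier comes to 23.8 kcal/mol, the reaction energy to +12.2 kcal/mol. At the saddle point C2-S3 measures 2.29 Å (bond order 0.39) and C8-O1 measures 1.99 Å (bond order 0.39). 58%: so far, on the mean, the two breaking bonds have come at the saddle point; over 276 steps of the class, computed alike, the median is 55%, and the middle eight tenths run from 53% to 57%: this step lies at the upper edge of that span, within a point of its end. These steps split at their median reaction energy, +7.3 kcal/mol: the less uphill half has its saddle points at a median of 54%, the other half at 56%: in this class the bonds have come less far at the saddle points of the less uphill steps; this step is of the more uphill half. Three classes computed alike, in the order of their median reaction energies, each with that median and with the median of how far the bonds have come at its saddle points: a 1,3-dipolar cycloaddition of a nitrile ylide to an alkyne, 207 steps: -86.8 kcal/mol, 19%; a six-electron ring closure of a dienylketene to a cyclohexa-2,4-dienone, 176 steps: -29.4 kcal/mol, 26%; this step's class, 276 steps: +7.3 kcal/mol, 55%. Eight of ten or more of the steps of this step's class keep within 2 points of its median; allow for as much on a next step of the class; less far the less uphill that next step is.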